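Let us put on the board only what the forecaster had: the drawn structures, the bonds that change, the level, the medium and the question. It had no number from the calculation. We draw `COC(=O)CC[S:2]C.COC(=O)[CH2:9][Br:6]>>COC(=O)CC[S@@+:2](C)[CH2:9]C(=O)OC.[Br-:6]`. As drawn, from left to right, this step is a bimolecular alkylation of a sulfide by an alkyl halide to a sulfonium salt. Partner A is `COC(=O)CC[S:2]C`, which bears S2, and partner B is `COC(=O)[CH2:9][Br:6]`, which bears Br6 and C9.

Reading the drawing, S2 carries a methyl group and a chain that ends in an ester group, and C9 stands between Br6 and another ester group. S2-C9 forms and C9-Br6 breaks. On the right, the sulfur has three carbon neighbours and a formal positive charge, beside a bromide ion.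

Now we follow the forecaster. The forecaster pictured the sulfur lone pair attacking C9 on the side opposite Br6. It reasoned that the ester group beside C9 would ease the attack. It reasoned that the polar continuum would ease the departure of bromine. The forecaster thought the ester group on the sulfide chain should have only a mild effect, leaving S2 a soft and moderately strong nucleophile. It argued that creating charge from a neutral complex should cost energy, and that the continuum should temper that cost. The forecaster concluded that these effects would give a barrier in the middle of the range for a sulfide and an activated primary bromide. The forecaster argued that a neutral nucleophile giving a charged pair would make the transition state central. It reasoned that S2-C9 would still be stretched beyond its final value at that point, and that C9-Br6 would be stretched beyond its normal length.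

Now we turn to the calculation. Energies are given in electronic energy at M06-2X/def2-TZVP//B3LYP-D3(BJ)/ma-def2-SVP (with p functions on hydrogen) in a conductor-like polarizable continuum model of acetonitrile, unless something else is named, and a barrier is counted from the complex of the two partners; the geometries were optimised in that medium too. The path runs in one stage. Which pair of frontier orbitals stands closest? The gap from the HOMO of partner A to the LUMO of partner B at B3LYP-D3(BJ)/ma-def2-SVP (with p functions on hydrogen), 4.6 eV, is smaller than the gap from the HOMO of partner B to the LUMO of partner A at B3LYP-D3(BJ)/ma-def2-SVP (with p functions on hydrogen), 7.5 eV.

What does the climb to the saddle point cost each partner? The electronic distortion energy of partner A at B3LYP-D3(BJ)/ma-def2-SVP (with p functions on hydrogen) in a conductor-like polarizable continuum model of acetonitrile, 3.0 kcal/mol, is smaller than that of partner B, 23.6 kcal/mol. The 3.0 kcal/mol of electronic energy to distort partner A, the 23.6 kcal/mol of electronic energy to distort partner B and the electronic interaction energy of -18.7 kcal/mol between them add up to the barrier of 7.9 kcal/mol in electronic energy above the separated molecules at B3LYP-D3(BJ)/ma-def2-SVP (with p functions on hydrogen) in a conductor-like polarizable continuum model of acetonitrile. For the step as we count it on this board, the calculation has a barrier of 18.1 kcal/mol in electronic energy above the complex of the two partners at M06-2X/def2-TZVP//B3LYP-D3(BJ)/ma-def2-SVP (with p functions on hydrogen) in a conductor-like polarizable continuum model of acetonitrile. The blind forecast of 20.0 kcal/mol for the barrier in electronic energy above the complex of the two partners at M06-2X/def2-TZVP//B3LYP-D3(BJ)/ma-def2-SVP (with p functions on hydrogen) in a conductor-like polarizable continuum model of acetonitrile lies 1.9 kcal/mol over the calculated value and counts as a hit. Beyond the saddle point, the path arrives at a reaction energy of -8.4 kcal/mol in electronic energy between the minima at the two ends of the path at M06-2X/def2-TZVP//B3LYP-D3(BJ)/ma-def2-SVP (with p functions on hydrogen) in a conductor-like polarizable continuum model of acetonitrile.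

Let us look at the geometry of the new bond. The product end gives us S2-C9 measuring 1.82 Å at the product end of the path, and the optimised saddle point has S2-C9 measuring 2.43 Å at the transition state. The forecast of 2.35 Å for S2-C9 is 0.08 Å shorter than the calculated value and counts as a hit. Then the bond to bromine. Here we start from C9-Br6 measuring 1.98 Å at the reactant end of the path, and the saddle point has C9-Br6 measuring 2.49 Å at the transition state. The forecast of 2.45 Å for C9-Br6 is 0.04 Å shorter than the calculated value and counts as a hit.

Next we want the electrons. Charges are IAO charges and bond orders are Wiberg bond orders in the IAO basis, at B3LYP-D3(BJ)/ma-def2-SVP (with p functions on hydrogen). On sulfur we have 0.04 e on S2 at the reactant end of the path and 0.32 e on S2 at the transition state. On bromine we have -0.07 e on Br6 at the reactant end of the path and -0.55 e on Br6 at the transition state. Partner A has given up 0.41 e of charge at the transition state, and partner B has taken up 0.41 e of charge at the transition state.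

How far have the two bonds come at the saddle point? The structure carries a bond order of 0.41 for S2-C9 at the transition state and a bond order of 0.45 for C9-Br6. S2-C9 has made 42% of its change in bond order, and C9-Br6 has made 54% of its change in bond order. The two forming and breaking bonds have made 48% of their change in bond order on average, with a synchronicity of 0.87 at the transition state. The blind forecast that the transition state would be central holds: this is a central transition state.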